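Bonds to account for in `CCC[C:5]1=[CH:3][C:4](C)(C)[S:7][CH:6]=[CH:9]1>>CCC/[C:5]([CH:3]=[C:4](C)C)=[CH:9]/[CH:6]=[S:7]`: S7-C4 has to break, and the double bonds get rearranged along the ring atoms. The step drawn here, read from left to right, is a six-electron ring opening of a 2H-thiopyran, in which the bond from sulfur to the saturated ring carbon breaks, to an open-chain thiocarbonyl compound with a cis middle double bond.

Reactant first, for when I come back to this. It is a six-membered ring holding one sulfur atom. Starting at sulfur, the ring runs S7, C4, C3, C5, C9, C6, and C6 closes back onto S7. C3-C5 and C9-C6 are its double bonds. C4 carries two methyl groups, C5 carries a propyl chain, and C3, C9 and C6 each carry one hydrogen.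

Now the product, an open chain with sulfur at one end, where S7 is bound to C6 alone. Between atoms that were apart in the reactant, no bond is made. S7-C6 rises to a double bond, and this is the thiocarbonyl group, with its one hydrogen on C6. C4-C3 rises to a double bond, which leaves the two methyl groups on an alkene end. C5-C9 rises to a double bond, the middle one of the chain. C3-C5 drops to a single bond, and C9-C6 drops to a single bond. C5 is now a branch point, bound to the propyl chain, C3 and C9.

Each reaction energy is taken between the reactant and the product, each at its lowest located minimum; the energies are electronic, in the gas phase; one set of geometries, optimised at B3LYP-D3(BJ)/def2-SVP, serves both levels. This step's reaction energy is 14.4 kcal/mol at B3LYP-D3(BJ)/def2-SVP and 18.6 kcal/mol at ωB97M-V/def2-TZVP: a shift of +4.2 kcal/mol. Within the class, over 290 counted steps, shifts run from +3.8 kcal/mol to +7.0 kcal/mol in eight cases of ten, with a median of +5.6 kcal/mol; this step is among those counted and lies inside that span. On a further step of the class, its reaction energy at B3LYP-D3(BJ)/def2-SVP plus 5.6 kcal/mol stands for the one at ωB97M-V/def2-TZVP, give or take 1.8 kcal/mol, as far as that span reaches from the median; that margin is on the change of level alone. On this step: 14.4 kcal/mol plus 5.6 kcal/mol gives 20.0 kcal/mol; at ωB97M-V/def2-TZVP the calculation gives 18.6 kcal/mol; 1.4 kcal/mol apart, inside the margin.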